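`C=C/[CH:8]=[CH:6]\[CH:1]=[CH:4]/[CH2:9]C(F)(F)F>>C=C[CH2:8]/[CH:6]=[CH:1]\[CH:4]=[CH:9]\C(F)(F)F`

`C=C/[CH:8]=[CH:6]\[CH:1]=[CH:4]/[CH2:9]c1ccco1>>C=C[CH2:8]/[CH:6]=[CH:1]\[CH:4]=[CH:9]\c1ccco1`

Read from left to right, both reactions drawn here are of one class: each is a [1,5]-sigmatropic hydrogen shift.

One thing differs between the two drawings: the group on C9, a trifluoromethyl group in the trifluoromethyl member and a 2-furyl group in the 2-furyl member. Trifluoromethyl is one carbon carrying three fluorines; 2-furyl is a five-membered ring of four carbons and one oxygen, attached to C9 through the ring carbon next to the oxygen. Everything else is shared. Each reactant is an open chain with three conjugated carbon-carbon double bonds: a vinyl group on C8, then C6-C8, then C4-C1. C9 ends the chain as a saturated carbon bearing H9, a second hydrogen and the group. The bond changes are the same for both members: H9-C8 forms and H9-C9 breaks. C9-C4 rises to a double bond, and C1-C6 rises to a double bond. C4-C1 drops to a single bond, and C6-C8 drops to a single bond. The changed group sits directly on C9, the reacting atom that gives up H9. Each product carries the former H9 on C8, now a methylene between the vinyl group and a conjugated diene, C6-C1 and C4-C9, whose far end, C9, holds the group.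

Both members' barriers are counted from the reactant at its lowest located minimum; which barrier is the lower is said only for gaps over 1.0 kcal/mol; all barriers here are electronic energies in the gas phase; no structure is optimised anew for either level: the geometries are those of B3LYP-D3(BJ)/def2-SVP.

At B3LYP-D3(BJ)/def2-SVP one finds a barrier of 40.3 kcal/mol for the trifluoromethyl member and of 35.2 kcal/mol for the 2-furyl member; the 2-furyl member's is the lower by 5.1 kcal/mol.

At ωB97M-V/def2-TZVP, the trifluoromethyl member has a barrier of 42.6 kcal/mol and the 2-furyl member one of 39.1 kcal/mol: the 2-furyl member has the lower one, by 3.5 kcal/mol.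

The trifluoromethyl member's barrier moves by +2.3 kcal/mol from B3LYP-D3(BJ)/def2-SVP to ωB97M-V/def2-TZVP, the 2-furyl member's by +3.9 kcal/mol; the gap, the 2-furyl member's barrier less the trifluoromethyl member's, goes from -5.1 kcal/mol to -3.5 kcal/mol: a move of 1.6 kcal/mol.

Among 146 counted pairs that 105 reactions of the class form, 2.5 kcal/mol is the median size of a barrier's move and 0.6 kcal/mol that of a gap's; eight of ten gaps move by 0.9 kcal/mol or less; among the 58 pairs with a called gap at B3LYP-D3(BJ)/def2-SVP the order is the same at ωB97M-V/def2-TZVP for 43, the other way round for none and too close to call for 15; this pair is one of those counted.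

Where a further pair of the class comes in, carry the gap over from B3LYP-D3(BJ)/def2-SVP to ωB97M-V/def2-TZVP unchanged and allow 0.9 kcal/mol, which covers eight cases of ten; a barrier by itself moves by 2.5 kcal/mol in the median, at least twice as far as a gap (0.6 kcal/mol); what is counted is how the change of level carries through a pair, not the error of either level.

Here the gap moves by 1.6 kcal/mol and so lies beyond the 0.9 kcal/mol that eight of ten keep; the order of the two holds, with the 2-furyl member the lower at B3LYP-D3(BJ)/def2-SVP as at ωB97M-V/def2-TZVP.

How often such an estimate holds was counted on some computed cases of the class; for further cases it may hold less often.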